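`C=C(C)[CH:1]=[O:3].N#[C:7][CH2:6][CH3:2]`

How large is the barrier of this step in two kinds of calculation on one set of geometries, where does the difference stand among steps of its class, and what carries over to a next step? As drawn, C1 is an aldehyde carbon: it bears O3 by a double bond, one hydrogen, and an alkene carbon that carries a methyl group and a terminal methylene. In the partner, C7 is the carbon of the cyano group and is bonded to C6, a methylene carbon; next to C6 stands C2, the methyl end of the chain, and H2 is one of its three hydrogens. The reaction is `C=C(C)[CH:1]=[O:3].N#[C:7][CH2:6][CH3:2]>>[CH2:2]=[CH2:6].C=C(C)[CH:1]([OH:3])[C:7]#N`. The steps classed with this one are steps that start from two molecules, taken from a public data set and computed anew; they share one pattern of bonds with it: a carbon-carbon bond forms, a hydrogen-oxygen bond forms, a carbon-carbon bond breaks, a carbon-hydrogen bond breaks, a carbon-carbon single bond becomes a double bond and a carbon-oxygen double bond becomes a single bond. Membership goes by the changing bonds and by which of them share an atom, not by what else the molecules bear; the largest member has 10 non-hydrogen atoms. C6-C7 breaks and C7-C1 forms, so the cyano group passes from C6 to C1. C2-H2 breaks and H2-O3 forms, so H2 passes from C2 to the oxygen. C6-C2 rises to a double bond, and C1-O3 drops to a single bond. At the saddle point the reacting atoms C1, O3, H2, C2, C6 and C7 form a ring of six atoms. The products are ethene, `C=C`, and `C=C(C)[CH:1]([OH:3])[C:7]#N`, in which C1 bears the cyano group and a hydroxyl group. Electronic energies in the gas phase, barriers from the separated molecules; both levels on geometries from B3LYP-D3(BJ)/def2-SVP. This step's barrier is 74.8 kcal/mol at B3LYP/def2-SVP and 67.8 kcal/mol at B3LYP-D3(BJ)/def2-SVP: it moves by -7.0 kcal/mol. Of its class 48 steps are computed alike: for them that move has a median of -7.3 kcal/mol, and eight of ten lie between -8.4 kcal/mol and -6.2 kcal/mol: this step lies inside that span. What carries over to a next step computed alike is the barrier at B3LYP/def2-SVP plus the class's median, with an allowance of 1.1 kcal/mol, as an estimate of the barrier at B3LYP-D3(BJ)/def2-SVP: in the class itself that held for eight of ten or more of the steps. Taken as it is, this step's barrier at B3LYP/def2-SVP misses the one at B3LYP-D3(BJ)/def2-SVP by 7.0 kcal/mol; adding the median gives 67.5 kcal/mol and leaves 0.3 kcal/mol: within the allowance. This step is itself among the 48 steps counted.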